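We start with the bonds that have to be made and broken, and for those you need the labelled atoms in front of you: `C[SiH:4](C)[CH2:9][C:8](c1ccc(Br)cc1)=[O:2]>>C[SiH:4](C)[O:2][C:8](c1ccc(Br)cc1)=[CH2:9]`. The step drawn here, read from left to right, is a 1,3-shift of a silyl group from carbon to oxygen. Which bonds are they? Si4-O2 has to be made, and Si4-C9 has to be broken. What is the molecule on the left, `C[SiH:4](C)[CH2:9][C:8](=[O:2])c1ccc(Br)cc1`? It is a ketone. Its carbonyl carbon, C8, has a double bond to O2, a single bond to the methylene carbon C9, and a single bond to a benzene ring, which carries a bromine atom para to C8. C9 bears two hydrogens and the silicon atom Si4. And what sits on silicon? Si4 bears two methyl groups and one hydrogen, and these three stay on Si4 on both sides of the arrow. Where is O2 in relation to silicon as drawn on the left? The two atoms are unbonded, and the chain that links them runs through C9 and C8. What happens to the two bonds inside that chain? C9-C8 rises to a double bond, and C8-O2 drops to a single bond. What is new on the right, `[CH2:9]=[C:8]([O:2][SiH:4](C)C)c1ccc(Br)cc1`? It is a silyl enol ether: O2 now bears Si4 and C8, and C9 is a terminal methylene carbon, double-bonded to C8 and carrying its two hydrogens. C8 keeps its bromine-bearing ring.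

The geometries come from B3LYP-D3(BJ)/def2-SVP; the barriers, electronic energies in the gas phase, count from the reactant at its lowest located minimum. Between B3LYP-D3(BJ)/def2-SVP and B3LYP-D3(BJ)/def2-TZVP this step's barrier moves by -1.7 kcal/mol: from 33.3 kcal/mol to 31.6 kcal/mol. In its class, 83 steps computed alike, the same change comes to -1.6 kcal/mol in the median and to between -2.1 kcal/mol and -1.2 kcal/mol in eight of ten: this step lies inside that span. What to allow for on a next step of this class computed alike: 0.5 kcal/mol around the barrier at B3LYP-D3(BJ)/def2-SVP with the class's median added, as in eight of ten or more of these steps. On this step itself 33.3 kcal/mol with the median added gives 31.7 kcal/mol, 0.1 kcal/mol from the 31.6 kcal/mol at B3LYP-D3(BJ)/def2-TZVP: within that allowance; taken as it is, the barrier at B3LYP-D3(BJ)/def2-SVP misses that at B3LYP-D3(BJ)/def2-TZVP by 1.7 kcal/mol; this step is itself among the 83 steps counted.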